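`c1ccc([C@@H](Cc2ccccc2)[C:10](=[O:2])[N:4]2[CH2:6][C@H:9]([c:5]3ccccc3)[N:3]([CH3:7])[CH2:8][CH2:1]2)cc1`

A: The part that moves is the ring C8-C1-N4-C6-C9-N3, shown here: `c1ccc([C@@H](Cc2ccccc2)[C:10](=[O:2])[N:4]2[CH2:6][C@H:9]([c:5]3ccccc3)[N:3]([CH3:7])[CH2:8][CH2:1]2)cc1`. N4 carries the carbonyl carbon C10, whose other neighbour bears a phenyl and a benzyl group.

B: What does that ring do?

A: The step is a piperazine ring leaving its chair.

B: Who supplied the numbers?

A: Both geometries and energies stem from OrbMol v2 (a neural network potential).

B: Where do the groups on the ring stand?

A: C5 on C9 is axial and C7 on N3 is axial in the starting chair. A chair with an axial group need not be the lower of the ring's two chairs.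

B: The forecaster, given only the drawing and the motion, judged the start a strained chair, with C7 pressing on the hydrogens of C1 and C6 across the ring and C5 on that of C8. N4 was taken as a flat amide nitrogen that offered the phenyl little to press against and kept the torsions around it shallow, which made the climb look cheaper than in a saturated carbon ring. The amide plane at C10 was expected to stay conjugated with N4, with C1 and C6 held near that plane, while the large acyl group went along for the ride. Twisting was placed at C8, N3 and C9, with N3 free to pyramidalize as needed. In the boat-like form, C5 and C7 were thought to move toward pseudo-equatorial positions, relieving the contacts and offsetting much of that form's torsional cost. The end was therefore put only slightly above the start, and the barrier was pitched below the usual figure for such a ring.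

A: From the chair the ring moves to a boat-like form. In the chair the total pucker of the ring is 0.54 Å, at the transition state 0.57 Å, in the boat-like form 0.70 Å. In the chair the total of the bond angles around N3 is about 335°, at the saddle point 335°, in the boat-like form about 335°. The twist about N4-C10 (zero when flat) measures about 0° at the transition state.

B: What about the energies?

A: Counting starts at the starting form, in gas-phase electronic energy.

B: The calculation yields a barrier of 5.3 kcal/mol.

A: The path was followed from one initial conformer.

B: For the barrier the forecast stood at 8.0 kcal/mol, 2.7 kcal/mol too high.

A: Counted from the start, the final form is 4.1 kcal/mol higher. The final form then faces a return barrier of 1.2 kcal/mol.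

B: The guess of 3.0 kcal/mol for the end minus the start was 1.1 kcal/mol too low. What stands behind these energies?

A: The potential approximates ωB97M-V in def2-TZVPD.

B: And what lies beyond the boat-like form?

A: This is the first leg of a ring inversion; the way on to the other chair was not computed.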